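I have the step `[F:2][C:4][F:1].CC[C:8]#[C:5]CC(C)C>>CC[C:8]1=[C:5](CC(C)C)[C@:4]1([F:2])[F:1]`: where on its path does the saddle point lie, and does it go with other steps of its kind?

Two bonds have to be made, C4-C8 and C4-C5, and both run from the same carbon, C4. Nothing has to be broken outright: no atom leaves either molecule, and every atom on the left of the arrow stands on the right. What does differ in the drawing is C8-C5, a triple bond on the left and a double bond on the right.

Now the molecules themselves. One is difluorocarbene, `[F:2][C:4][F:1]`: C4 carries two bonds, one to F1 and one to F2, and nothing else. The other is the alkyne `CC[C:8]#[C:5]CC(C)C`, with C8 and C5 as its two triple-bonded carbons. The product is `CCC1=C(CC(C)C)C1(F)F`, with a three-membered ring that holds a double bond.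

As drawn, from left to right, this step is an addition of a singlet carbene to an alkyne (a cyclopropene forms).

Let us go over the reacting atoms one at a time and read off what sits on each. C4 brings F1 and F2 with it, and both stay on it in the product, where C4 has four neighbours: F1, F2, C5 and C8. It bears no hydrogen and no carbon group of its own. C8 bears an ethyl group, an unbranched chain of two carbons attached through its methylene carbon. C5 bears an isobutyl group, also attached through a methylene carbon, with the branch point on the next carbon along, where two methyl groups sit. Neither C8 nor C5 carries a hydrogen, on either side of the arrow.

The two ends of the triple bond are therefore different as drawn, ethyl on one and isobutyl on the other, and C4-C8 and C4-C5 are two different bonds made to two different carbons. In the product those groups stay where they were: the ethyl group on C8, the isobutyl group on C5, and these two carbons joined by the double bond of the ring, with C4 closing that ring and carrying both fluorines.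

The path takes us from two separate molecules to that ring in this one step. How far have C4-C8 and C4-C5 come at the saddle point, and what does the energy do between the two ends?

Counted from the complex of the two partners, the energies are electronic, at B3LYP-D3(BJ)/def2-SVP in the gas phase; how far a bond has come is measured by the share made of its change in Wiberg bond order from end to end of the path. This step's barrier is 5.7 kcal/mol and its reaction energy -51.9 kcal/mol. The saddle point has C4-C8 at 2.45 Å (bond order 0.32) and C4-C5 at 1.97 Å (bond order 0.40). There the two forming bonds have come 34% of their way on the mean; in its class, 207 steps computed alike, the median is 27% and eight of ten lie between 20% and 36%: this step lies inside that span. Cut in two at their median reaction energy, -55.8 kcal/mol, these steps part so: the more downhill half has its saddle points at a median of 25%, the other half at 32%: in this class the bonds have come less far at the saddle points of the more downhill steps; this step is of the less downhill half. Its class beside two others computed alike, in the order of their median reaction energies; each gives that median and the median of how far the bonds have come at the saddle points: this step's class, 207 steps: -55.8 kcal/mol, 27%; a 1,3-dipolar cycloaddition of a nitrile oxide to an imine, 49 steps: -33.2 kcal/mol, 24%; a Chugaev elimination, 110 steps: +5.0 kcal/mol, 46%. Eight of ten or more of the steps of this step's class keep within 9 points of its median; allow for as much on a next step of the class; less far the more downhill that next step is.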